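`O=[c:4]1[o:1][n:2][c:3](-[c:5]2ccc(C3OCCO3)o2)[o:8]1`

Take the drawing first, and look at what sits on each reacting atom. You have a five-membered ring built from C4, O1, N2, C3 and O8. C4 carries an exocyclic oxygen and is bonded to both ring oxygens, O1 and O8. O1 is bonded directly to N2, so the ring holds a single bond between two heteroatoms. C3 carries a furan ring, attached through its carbon C5, which stands next to the furan oxygen. The far side of that furan bears a second five-membered ring with two oxygens in it. The reaction as drawn is `O=[c:4]1[o:1][n:2][c:3](-[c:5]2ccc(C3OCCO3)o2)[o:8]1>>O=[C:4]=[O:1].c1c[c:5]([N:2]=[C:3]=[O:8])oc1C1OCCO1`.

As drawn, from left to right, this step is a loss of carbon dioxide from a dioxazolone to an isocyanate (the Lossen type).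

Four bonds are marked: C5-N2 forms, while C5-C3, N2-O1 and C4-O8 break. C4 and O1 leave with the exocyclic oxygen as carbon dioxide, and C3, O8 and N2 stay on the furan as the isocyanate.

What would you watch in such a ring? From the structures one would expect N2-O1 to be the weakest link. The forecaster reasoned that stretching N2-O1 would unmask N2 as a centre able to pull in C5. The forecaster thought that C4-O8 would give way only after N2-O1. The transition state should lie roughly midway between reactant and product, since the ring would be only partly opened there. The forecaster pictured a path in two stages: a transition state dominated by N2-O1 cleavage, then a barrierless phase. In that second phase C4-O8 would break and the shift of C5 would complete. The forecaster inferred a value for the barrier from the thermal fragility of such rings.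

Now follow the path. Here the level is B3LYP-D3(BJ)/def2-SVP in the gas phase, energies are told in electronic energy and a barrier is measured from the minimum at the reactant end of the path, save where something else is named. By bond order is meant the Wiberg bond order in the IAO basis, by charge the IAO charge.

Turn to N2-O1 and C4-O8. The point at 26% of the stretch of the path in which the bonds change has an electronic energy at B3LYP-D3(BJ)/def2-SVP in the gas phase of 38.4 kcal/mol above the minimum at the reactant end of the path, with 2.15 Å for C5-N2 (bond order 0.13), 1.49 Å for C5-C3 (0.93), 1.84 Å for N2-O1 (0.50), 1.92 Å for C4-O8 (0.37).

Where does the transition state lie? The transition state comes at 32% of the stretch of the path in which the bonds change. As to where the saddle point stands, the blind forecast that the transition state would be central holds: the four forming and breaking bonds have made 43% of their change in bond order at the transition state, on average: by that measure (under 40% early, over 60% late) it is central; where it lies on the way, in per cent of the stretch, is another measure.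

How high is it? The calculation gives a barrier that comes to 43.2 kcal/mol above the minimum at the reactant end of the path, in electronic energy at ωB97M-V/def2-TZVP//B3LYP-D3(BJ)/def2-SVP in the gas phase. Beside it stands a barrier that comes to 39.8 kcal/mol above the minimum at the reactant end of the path, in electronic energy at B3LYP-D3(BJ)/def2-SVP in the gas phase. The blind forecast of 36.0 kcal/mol for the barrier in electronic energy above the minimum at the reactant end of the path at B3LYP-D3(BJ)/def2-SVP in the gas phase turned out 3.8 kcal/mol too low.

Do the bonds change together or one after the other? Along the path C5-N2 lags behind N2-O1, and along the path C4-O8 changes before C5-C3. On the two ring bonds N2-O1 and C4-O8, the blind forecast that N2-O1 would change before C4-O8 along the path has the numbers leaning against it: shortly before the transition state they put C4-O8 ahead, though not by enough on every measure for a firm call. Now the shape of the path: the forecast that the path would run in two stages does not hold: the path has a single stage.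

Follow C5 now, bonded to C3 in the reactant and to N2 in the isocyanate. The point at 76% of the stretch of the path in which the bonds change has an electronic energy at B3LYP-D3(BJ)/def2-SVP in the gas phase of 1.7 kcal/mol above the minimum at the reactant end of the path, with 1.48 Å for C5-N2 (bond order 0.86), 1.71 Å for C5-C3 (0.36), 2.57 Å for N2-O1 (0.00), 2.45 Å for C4-O8 (0.02).

The point at 76% of that stretch is not the path's end: its energy stands 50.0 kcal/mol above the minimum at the product end of the path. The step has a reaction energy that comes to -48.3 kcal/mol between the minima at the two ends of the path, in electronic energy at B3LYP-D3(BJ)/def2-SVP in the gas phase.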